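`C[C@H:5]([C:2]#N)[C@H:3](O)[CH:4]=O`

Start with the ring in which the bonds change: at the saddle point of this step, the reacting atoms C2, C3, C4 and C5 form a ring of four atoms. Your reaction, as drawn, is `C[C@H:5]([C:2]#N)[C@H:3](O)[CH:4]=O>>C/[CH:5]=[CH:3]/O.N#[C:2][CH:4]=O`. The steps classed with this one are steps that start from one molecule, taken from two public data sets and computed anew; they share one pattern of bonds with it: a carbon-carbon bond forms, two carbon-carbon bonds break and a carbon-carbon single bond becomes a double bond. In the steps of one class the same bonds change and the same ones share an atom; the members have at most 10 non-hydrogen atoms.

What do you have on the left? The reactant `C[C@H:5]([C:2]#N)[C@H:3](O)[CH:4]=O` is a single open chain of four carbons: a methyl carbon, then C5, C3 and C4, with no ring anywhere in the drawing. What sits at each reacting atom? C5 is a stereocentre, and it bears the methyl group, one hydrogen and the cyano group, which is attached through its carbon C2. C3 is a second stereocentre, and it bears a hydroxyl group and one hydrogen. C4 is the aldehyde carbon, with one hydrogen and a double bond to oxygen.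

Which bonds change? C4-C2 forms, C3-C4 breaks, C5-C2 breaks, and C3-C5 rises to a double bond, all in the same step. What do you get on the right? One molecule has become two. The new bond from C2 to C4 gives formyl cyanide, `N#CC=O`, in which the aldehyde carbon now bears the cyano group. The new double bond gives the enol `C/[CH:5]=[CH:3]/O`, with the hydroxyl group on C3 and the methyl group on C5 trans across it.

In this class one molecule passes through the saddle point; its barriers here are measured from the minimum at the reactant end of the path, at B3LYP-D3(BJ)/def2-SVP, on that level's own geometries and harmonic frequencies, the gas ideal at 1 atm, 298.15 K. To reach a free energy of activation the electronic barrier is corrected for zero-point energy, for thermal enthalpy and, through minus the temperature times its change, for entropy. The electronic barrier of this step, 74.6 kcal/mol, becomes 72.4 kcal/mol in free energy: the correction amounts to -2.2 kcal/mol. The class is counted over 406 steps: their median correction is -2.1 kcal/mol, and four in five of them fall between -3.5 kcal/mol and -1.0 kcal/mol; the step told here lies inside that range. For a further step of the class: its electronic barrier less 2.1 kcal/mol, margin 1.4 kcal/mol: enough in at least four of five counted steps. Here: 72.5 kcal/mol with the median correction, 72.4 kcal/mol by the calculation: 0.1 kcal/mol apart, inside the margin.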